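Both reactants are four-membered cyclic imines, `c1ccc([C:4]2=[N:8][C@H:2](C3CC3)[CH2:7]2)cc1` and `CC(=O)O[C@H:2]1[CH2:7][C:4](c2ccccc2)=[N:8]1`. In each, a phenyl group sits on the imine carbon C4, and the methylene carbon C7 links C4 to C2. The two molecules differ at C2 alone, which carries a cyclopropyl group in one member and an acetoxy group in the other. The varied group therefore stands directly on a reacting atom. C7-C2 breaks and the ring opens. C7-C4 and N8-C2 each rise to a double bond, while C4-N8 drops to a single bond.

What should a change at this position do to the barrier? The forecaster reasoned that lone pairs on the oxygen at C2 would feed into the breaking bond at the transition state. It thought the oxygen would also stabilize the imine carbon in the product. The acetyl group should temper this donation and should leave it in place. A cyclopropyl group should be a much weaker donor. The forecaster concluded that the acetoxy member would open through the lower barrier, and it guessed a definite size for the gap.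

What follows is electronic energy at ωB97M-V/def2-TZVP on geometries from B3LYP-D3(BJ)/def2-SVP in the gas phase wherever nothing else is named, with each barrier counted from the reactant at its lowest located minimum. On the direction of the effect, the blind forecast that the acetoxy member would have the lower barrier does not hold: the barrier in electronic energy above the reactant at its lowest located minimum at ωB97M-V/def2-TZVP//B3LYP-D3(BJ)/def2-SVP in the gas phase for the acetoxy member, 43.7 kcal/mol, is higher than that for the cyclopropyl member, 40.3 kcal/mol. As for the size of the gap, the blind forecast of 4.0 kcal/mol for the gap by which the acetoxy member would lie below the other, both barriers taken in electronic energy above the reactant at its lowest located minimum at ωB97M-V/def2-TZVP//B3LYP-D3(BJ)/def2-SVP in the gas phase, came out 7.4 kcal/mol too large. Going from the cyclopropyl member to the acetoxy member, the barrier in electronic energy above the reactant at its lowest located minimum at ωB97M-V/def2-TZVP//B3LYP-D3(BJ)/def2-SVP in the gas phase of the acetoxy member lies 3.4 kcal/mol above that of the cyclopropyl member.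

The next question concerns the saddle points themselves. The varied group sits at one end of C7-C2, the bond that breaks. How long is that bond when each member reaches its transition state? C7-C2 at the transition state of the cyclopropyl member, 2.15 Å, and that bond at the transition state of the acetoxy member, 2.14 Å, are about the same.

How far along the path does each saddle point stand? Bond orders are Wiberg bond orders in the IAO basis, at B3LYP-D3(BJ)/def2-SVP. The transition state is central in both members.

Where does each step end? Both open chains, `[CH2:7]=[C:4](/[N:8]=[CH:2]\C1CC1)c1ccccc1` and `[CH2:7]=[C:4](/[N:8]=[CH:2]\OC(C)=O)c1ccccc1`, carry a terminal methylene group on C4 and keep N8 between C4 and C2. For the energy of the whole step, the reaction energy in electronic energy between the separate, relaxed molecules of the two sides at ωB97M-V/def2-TZVP//B3LYP-D3(BJ)/def2-SVP in the gas phase for the cyclopropyl member, 0.0 kcal/mol, and that for the acetoxy member, 0.2 kcal/mol, are about the same.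

One comparison remains, and it concerns the barriers from the method that supplied the geometries. The barrier in electronic energy above the reactant at its lowest located minimum at B3LYP-D3(BJ)/def2-SVP in the gas phase for the cyclopropyl member, 36.6 kcal/mol, is lower than that for the acetoxy member, 39.9 kcal/mol.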